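`Fc1ccccc1[N:2]1[C:3](c2ccccc2)=[CH:10][C:5](=[O:1])[C:4]1=[O:9]`

One position changes in this series: the group on N2. I try four groups there: 2-fluorophenyl, pentafluorophenyl, (methoxycarbonyl)methyl and 2-chlorophenyl. Everything else stays put, including the phenyl ring on C3.

I start with one member and write out its reaction: `Fc1ccccc1[N:2]1[C:3](c2ccccc2)=[CH:10][C:5](=[O:1])[C:4]1=[O:9]>>Fc1ccccc1/[N:2]=[C:3](\c1ccccc1)[CH:10]=[C:5]=[O:1].[C-:4]#[O+:9]`. The ring has five atoms: N2, C3, C10, C5 and C4. C4 carries O9, and C5 carries O1. Two bonds break. N2-C4 breaks. C4-C5 breaks. That frees C4 and O9 as carbon monoxide. The ring is gone, and an open chain remains. N2-C3 rises to a double bond. C5-C10 rises to a double bond. C10-C3 drops to a single bond. C4-O9 rises to a triple bond. The same bonds change in all four members.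

Now the differences. The pentafluorophenyl partner is `[O:1]=[C:5]1[CH:10]=[C:3](c2ccccc2)[N:2](c2c(F)c(F)c(F)c(F)c2F)[C:4]1=[O:9]`. Its ring on N2 has fluorine at all five open positions. The 2-chlorophenyl partner is `[O:1]=[C:5]1[CH:10]=[C:3](c2ccccc2)[N:2](c2ccccc2Cl)[C:4]1=[O:9]`. Its ring has one chlorine, on the carbon next to the one bonded to N2. The 2-fluorophenyl member has one fluorine at that same place. So three members put a halogen-bearing benzene ring directly on N2. The fourth is different: `COC(=O)C[N:2]1[C:4](=[O:9])[C:5](=[O:1])[CH:10]=[C:3]1c1ccccc1`. Here N2 is bonded to a methylene carbon, and that carbon carries the ester. In every member, the varied group sits on an atom that loses its bond to C4.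

How high is the climb for each group? I need the convention for energies. Energies are given in electronic energy at ωB97M-V/def2-TZVP//B3LYP-D3(BJ)/def2-SVP in the gas phase, unless something else is named, and a barrier is counted from the minimum at the reactant end of the path. The calculation lines the members up in rising order of the barrier in electronic energy above the minimum at the reactant end of the path at ωB97M-V/def2-TZVP//B3LYP-D3(BJ)/def2-SVP in the gas phase: the pentafluorophenyl member, 38.1 kcal/mol; the 2-chlorophenyl member, 39.3 kcal/mol, and the 2-fluorophenyl member, 39.7 kcal/mol, about the same; the (methoxycarbonyl)methyl member, 44.5 kcal/mol. Across the series I get a range of 6.4 kcal/mol between the lowest and the highest value of the barrier in electronic energy above the minimum at the reactant end of the path at ωB97M-V/def2-TZVP//B3LYP-D3(BJ)/def2-SVP in the gas phase in the series.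

What does the saddle point look like? I take one breaking bond at a time. For N2-C4, the calculation sets the members in rising order of the length of N2-C4 at the transition state: the (methoxycarbonyl)methyl member, 2.07 Å; the 2-fluorophenyl member, 2.12 Å, and the pentafluorophenyl member, 2.12 Å, and the 2-chlorophenyl member, 2.13 Å, about the same. Then C4-C5. I note C4-C5 at 2.24 Å at the transition state of the 2-fluorophenyl member and C4-C5 at 2.22 Å at the transition state of the pentafluorophenyl member. The other two have C4-C5 at 2.32 Å at the transition state of the (methoxycarbonyl)methyl member and C4-C5 at 2.20 Å at the transition state of the 2-chlorophenyl member.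

Distances are done. The bond orders are of Wiberg's kind, in the IAO basis, at B3LYP-D3(BJ)/def2-SVP. How far have the two breaking bonds come? The transition state is late in all four members. The two breaking bonds have made 73% of their change in bond order on average at the transition state of the 2-fluorophenyl member, and the two breaking bonds have made 73% of their change in bond order on average at the transition state of the (methoxycarbonyl)methyl member. The two breaking bonds have made 72% of their change in bond order on average at the transition state of the pentafluorophenyl member, and the two breaking bonds have made 72% of their change in bond order on average at the transition state of the 2-chlorophenyl member.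

How evenly do the bonds change? I find a synchronicity of 0.97 at the transition state of the 2-fluorophenyl member and a synchronicity of 0.96 at the transition state of the pentafluorophenyl member. The remaining pair has a synchronicity of 0.98 at the transition state of the (methoxycarbonyl)methyl member and a synchronicity of 0.95 at the transition state of the 2-chlorophenyl member.

One quantity is left: the energy of the whole step, from the ring to the chain and carbon monoxide. The members stand in rising order of the reaction energy in electronic energy between the minima at the two ends of the path at ωB97M-V/def2-TZVP//B3LYP-D3(BJ)/def2-SVP in the gas phase: the pentafluorophenyl member, 22.2 kcal/mol; the 2-fluorophenyl member, 24.0 kcal/mol, and the 2-chlorophenyl member, 24.1 kcal/mol, about the same; the (methoxycarbonyl)methyl member, 30.0 kcal/mol. Does the reaction energy go along with the barrier here?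

Among the four members, in every pair that differs in both, the lower barrier in electronic energy above the minimum at the reactant end of the path at ωB97M-V/def2-TZVP//B3LYP-D3(BJ)/def2-SVP in the gas phase goes with the lower reaction energy between the minima at the two ends of the path.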